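What did the forecaster have to work with? Only the drawn structures, the list of bonds that change, and the level and medium of the calculation that was to come. It had no energy, no distance and no bond order. The whole step is `C[C:9]#[N+:7][O-:5].CC[C:6](C(=O)OC)=[CH2:4]>>CC[C@@:6]1(C(=O)OC)[O:5][N:7]=[C:9](C)[CH2:4]1`, and partner A is `C[C:9]#[N+:7][O-:5]`, which bears O5, N7 and C9, and partner B is `[CH2:4]=[C:6](CC)C(=O)OC`, which bears C4 and C6. As drawn, C9-C4 forms and O5-C6 forms, and a five-membered ring containing oxygen and nitrogen closes. C4 is a methylene end. C6 carries an ethyl group and an ester group. No bond breaks.

How did the forecaster get from there to an estimate of the barrier? The forecaster reasoned that the ester group would make the alkene poor in electrons, and that this should bring the barrier down. It reasoned that the two groups on C6 would stand in the way of O5, and that this should push the barrier back up. The forecaster thought that joining two molecules into one would cost freedom of motion, so it expected the barrier in free energy to stand above the electronic one. For the geometry, the forecaster expected an uneven closure, with the bond to the methylene end the shorter of the two and the bond to C6 still long. The forecaster judged that both new bonds would be far from their final lengths, so it expected an early transition state.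

What has to be known next is where the saddle point lies. The reacting atoms form a ring of five atoms there, with the ester carbonyl group s-cis to the reacting double bond, and the optimised structure has a single imaginary frequency of 402i cm-1. The carbon-carbon contact comes to hand as C9-C4 at 2.16 Å at the transition state, against C9-C4 at 1.51 Å at the product end of the path. On this distance, the blind forecast of 2.16 Å for C9-C4 at the transition state came out exactly right, which counts as a hit. The carbon-oxygen contact stands as O5-C6 at 2.43 Å, and the path ends with O5-C6 at 1.47 Å at the product end of the path. The blind forecast of 2.45 Å for O5-C6 at the transition state came out 0.02 Å too long, which counts as a hit.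

Distances alone do not tell how much bonding is present, and a second measure is needed. A word on definitions: charges are IAO charges and bond orders are Wiberg bond orders in the IAO basis, at B3LYP-D3(BJ)/def2-SVP. In these terms C9-C4 stands at 31% of its change in bond order at the transition state, and O5-C6 stands at 19% of its change in bond order. The calculation also reports that on average the two forming bonds stand at 25% of their change in bond order. Concerning the place of the saddle point on the path, the blind forecast that the transition state would be early holds: this is an early transition state.

Do the bonds change in separate episodes? The computed path says that along the path the bonds change in one stage, and along the path C9-C4 changes before O5-C6.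

Which orbitals face each other? In the frontier energies, the gap from the HOMO of partner B to the LUMO of partner A at B3LYP-D3(BJ)/def2-SVP, 8.1 eV, is larger than the gap from the HOMO of partner A to the LUMO of partner B at B3LYP-D3(BJ)/def2-SVP, 5.6 eV.

How high is the climb, and from where is it counted? The convention comes before any value: what follows is free energy (harmonic, 1 atm) at ωB97M-V/def2-TZVP on geometries from B3LYP-D3(BJ)/def2-SVP in the gas phase wherever nothing else is named, with each barrier counted from the separated molecules. How far the answer depends on the method is a fair question, and keeping the structures of the saddle point and of the minima on both sides as B3LYP-D3(BJ)/def2-SVP gave them, the barrier in free energy (harmonic, 1 atm) above the separated molecules in the gas phase is 18.2 kcal/mol at B3LYP-D3(BJ)/def2-SVP, 17.3 kcal/mol at B3LYP-D3(BJ)/6-31G(d), 22.4 kcal/mol at M06-2X/6-31G(d), 23.6 kcal/mol at ωB97X-D/6-311+G(d,p) and 23.1 kcal/mol at ωB97M-V/def2-TZVP. A continuum of solvent is a further check, and going from the gas phase to the SMD (solvation model based on density) continuum model of acetonitrile at B3LYP-D3(BJ)/def2-SVP, in electronic energy, moves the barrier, counted from the separated molecules, by 0.8 kcal/mol, which counts as about the same. On the far side of the saddle point lies a -32.8 kcal/mol reaction energy in free energy (harmonic, 1 atm) between the separate, relaxed molecules of the two sides at ωB97M-V/def2-TZVP//B3LYP-D3(BJ)/def2-SVP in the gas phase. The value that has to be set against the estimate is a barrier of 23.1 kcal/mol in free energy (harmonic, 1 atm) above the separated molecules at ωB97M-V/def2-TZVP//B3LYP-D3(BJ)/def2-SVP in the gas phase. For that height, the blind forecast of 27.0 kcal/mol for the barrier in free energy (harmonic, 1 atm) above the separated molecules at ωB97M-V/def2-TZVP//B3LYP-D3(BJ)/def2-SVP in the gas phase came out 3.9 kcal/mol too high.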